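`CC(C)C/[N:5]=[CH:8]/[CH:1]=[N+:7]=[N-:6]`

An isobutyl group sits on the imine nitrogen N5, and each of the carbons C8 and C1 along the chain bears one hydrogen: `CC(C)C/[N:5]=[CH:8]/[CH:1]=[N+:7]=[N-:6]>>CC(C)C[n:5]1[cH:8][cH:1][n:7][n:6]1`. As drawn, from left to right, this step is a ring closure of an alpha-diazoimine to a 1,2,3-triazole. The reactant is an open chain of five atoms in the order N5, C8, C1, N7, N6. N5 is doubly bonded to C8, C8 is singly bonded to C1, and C1 carries the diazo group, whose central nitrogen N7 bears the positive formal charge and whose terminal nitrogen N6 bears the negative one. The two chain ends, N5 and N6, are unbonded in the reactant. The new bond N5-N6 closes a five-membered ring. N5-C8 and C1-N7 drop to single bonds, and C8-C1 rises to a double bond. In the product, `CC(C)C[n:5]1[cH:8][cH:1][n:7][n:6]1`, N5 bears the isobutyl group, C8 and N6, and both formal charges are gone. Geometries from B3LYP-D3(BJ)/def2-SVP; on them electronic energies in the gas phase, barriers from the reactant at its lowest located minimum. This step's barrier is 7.5 kcal/mol at B3LYP-D3(BJ)/def2-SVP and 8.6 kcal/mol at B3LYP-D3(BJ)/def2-TZVP: it moves by +1.1 kcal/mol. Among the 80 steps of its class computed alike the median move is +1.0 kcal/mol; between +0.5 kcal/mol and +1.3 kcal/mol lie eight of ten: this step lies inside that span. For a next step of this class computed alike, add the class's median to its barrier at B3LYP-D3(BJ)/def2-SVP and allow 0.5 kcal/mol either way for the barrier at B3LYP-D3(BJ)/def2-TZVP: of the steps counted, eight of ten or more bear that out. Left as it stands, this step's 7.5 kcal/mol at B3LYP-D3(BJ)/def2-SVP lies 1.1 kcal/mol from its barrier at B3LYP-D3(BJ)/def2-TZVP; the class's median added gives a sum of 8.5 kcal/mol, 0.1 kcal/mol away: within the allowance. This step belongs to the 80 steps counted.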